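`C[O:7][CH:1](C)/[C:3](C)=[C:4](/C)N`

Let us begin with the bonds. C4-O7 forms and C1-O7 breaks: the methoxy oxygen O7 leaves C1 and ends up on C4, the carbon that carries the amino group. Look at the reactant, `C[O:7][CH:1](C)/[C:3](C)=[C:4](/C)N`. O7 is attached to C1, C1 is attached to C3, and C3 is doubly bonded to C4. Now look at the product, `C[O:7][C:4](C)(N)/[C:3](C)=[CH:1]/C`. O7 is attached to C4, and the double bond stands between C1 and C3. So C3-C4 drops to a single bond and C1-C3 rises to a double bond.

Which atoms take part? C1, C3, C4 and O7, and at the saddle point these reacting atoms form a ring of four atoms. You can read the step as the oxygen passing from one end of a three-carbon chain to the other while the double bond changes its place in the chain.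

Where do the geometries come from? The saddle point and the minima on both sides of it were optimised at B3LYP-D3(BJ)/def2-SVP; the other levels are single points on those structures. A word on conventions before any energy appears: what follows is electronic energy at B3LYP-D3(BJ)/def2-SVP in the gas phase wherever nothing else is named, with each barrier counted from the minimum at the reactant end of the path.

Here are the open questions for you. How high is the barrier for this migration of O7? What does the number do when the dispersion term is left out? And what does it do when you go to another level altogether?

Take the shifts one at a time. On the dispersion term, at B3LYP-D3(BJ)/def2-SVP, in electronic energy, the D3(BJ) dispersion term moves the barrier, counted from the minimum at the reactant end of the path, by 0.1 kcal/mol, which counts as about the same. Then comes the change of level: set against B3LYP-D3(BJ)/def2-SVP, M06-2X/def2-TZVP//B3LYP-D3(BJ)/def2-SVP raises the barrier, counted from the minimum at the reactant end of the path, by 8.1 kcal/mol, both in electronic energy in the gas phase.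

Now you are ready for the barriers themselves, and here they stand side by side: on the geometries optimised at B3LYP-D3(BJ)/def2-SVP, the saddle point's and those of the minima on both sides, the barrier in electronic energy above the minimum at the reactant end of the path in the gas phase comes to 51.3 kcal/mol at B3LYP-D3(BJ)/def2-SVP, 51.4 kcal/mol at B3LYP/def2-SVP and 59.4 kcal/mol at M06-2X/def2-TZVP.

What about the two ends of the path, reactant against product? At the geometry's own level the calculation finds a 0.1 kcal/mol reaction energy in electronic energy between the minima at the two ends of the path at B3LYP-D3(BJ)/def2-SVP in the gas phase. With the dispersion term left out you get a 0.4 kcal/mol reaction energy in electronic energy between the minima at the two ends of the path at B3LYP/def2-SVP//B3LYP-D3(BJ)/def2-SVP in the gas phase. The remaining single point yields a -0.4 kcal/mol reaction energy in electronic energy between the minima at the two ends of the path at M06-2X/def2-TZVP//B3LYP-D3(BJ)/def2-SVP in the gas phase.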